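Look first at the groups around the reacting atoms in `[CH:6](CN1c2[c:8]ccc3CN([C@@H](C[C@@H](c32)C1=O)C)CC(=C)C)=[CH2:2]>>[CH2:2]1[c:8]2ccc3CN(CC(=C)C)[C@@H](C[C@H]4c3c2N(C4=O)C[CH:6]1)C`. C8 is an aryl carbon that carries the radical, and its ring neighbour bears the lactam nitrogen. That nitrogen carries an allyl group, whose methylene is bonded to C6, and C2 is the terminal carbon of the alkene. What has to change? The C2-C8 bond forms and C2-C6 drops to a single bond, which leaves the radical on C6.

In kind, the step is a closure of a six-membered ring by an aryl radical on an allyl group.

What would you expect from these structures alone? The forecaster reasoned that an aryl radical should be highly reactive. The forecaster argued that trading an alkene pi bond for a strong aryl-alkyl bond should be strongly exothermic. The forecaster expected an early transition state for that reason. The forecaster thought the five-membered lactam should splay the bonds at the nitrogen and move the allyl group away from C8. The short tether should also hinder alignment of the radical orbital with the alkene pi orbital. The forecaster judged that these restrictions should add to the barrier. The forecaster expected the forming C2-C8 bond to be long at the transition state and expected the ring constraint to pull it slightly inward.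

Now to the calculation. How far apart are the two carbons at the saddle point? The computed structure has a C2-C8 distance of 2.34 Å in the transition structure, against C2-C8 at 1.51 Å at the product end of the path. The blind guess of 2.33 Å for C2-C8 at the transition state ended up 0.01 Å too short.

And the C2-C6 bond? You have C2-C6 of length 1.32 Å at the reactant end, C2-C6 at 1.35 Å at the saddle point and C2-C6 at 1.49 Å at the product end of the path.

How high is the climb? For the energies, values are gas-phase electronic energy, counted from the minimum on the reactant side. OrbMol v2 (a neural network potential) produced both energies and geometries. This step has a barrier of 5.6 kcal/mol. As for the height, the blind forecast of 7.5 kcal/mol for the barrier was 1.9 kcal/mol too high. A single initial conformer underlies the barrier.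

And the energy of the product? The step comes with a -37.6 kcal/mol reaction energy between the minima at either end. The potential was fitted to ωB97M-V with def2-TZVPD.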